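How far along its path does the saddle point of this step lie, and does it stand where the others of its class stand?

Let us take it slowly and begin at the reactant end of the path, where every bond is still as drawn on the left of the reaction: `Br[C:1]#[N+:3][O-:6].O=C1CC[CH:8]=[C:2]1Br>>O=C1CC[C@@H:8]2[C:1](Br)=[N:3][O:6][C@:2]12Br`.

The step drawn here, read from left to right, is a 1,3-dipolar cycloaddition of a nitrile oxide to an alkene.

Look at the left side, one molecule at a time. The nitrile oxide is a chain that runs from C1 through N3 to O6. C1 carries a bromine atom and is joined to N3 by a triple bond. N3 carries the formal positive charge, and O6, at the end of the chain, carries the formal negative charge.

The alkene is a ring ketone. Its ring has five atoms: the ketone carbon, two methylene carbons, C8 and C2. The double bond lies between C8 and C2. C8 bears one hydrogen and is joined to a methylene carbon. C2 bears a bromine atom and is joined directly to the ketone carbon. So the two ends of this double bond carry different groups: a hydrogen on one, a bromine on the other with the ketone group next to it.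

Now read the labels across the arrow. C1-C8 forms, joining the bromine-bearing end of the chain to the hydrogen-bearing alkene carbon. O6-C2 forms, joining the oxygen end of the chain to the bromine-bearing alkene carbon. C8-C2 drops to a single bond. C1-N3, drawn triple on the left, is drawn double on the right. No bond is drawn as broken, and no atom leaves either molecule.

On the right side, C1 keeps its bromine and stands double-bonded to N3. C8 keeps its hydrogen. C2 now holds four different neighbours: its bromine, O6, C8 and the ketone carbon. The ketone group and the two methylene carbons stay as drawn, and the old ring now shares C8-C2 with the new ring. Between the two ends of the path, at the saddle point, the reacting atoms C1, N3, O6, C2 and C8 form a ring of five atoms.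

A bond's progress is the share made of its change in Wiberg bond order from end to end of the path; the energies, electronic, in the gas phase, at B3LYP-D3(BJ)/def2-SVP, count from the complex of the two partners. 14.6 kcal/mol is the barrier, -35.0 kcal/mol the reaction energy. The saddle point in numbers: C1-C8 2.16 Å (bond order 0.31) and O6-C2 2.51 Å (bond order 0.15). At the saddle point the two forming bonds have come 23% of their way on the mean; its class, 1,461 steps computed alike, has a median of 26%, with eight of ten from 21% to 31%: this step lies inside that span. These steps split at their median reaction energy, -34.6 kcal/mol: the more downhill half has its saddle points at a median of 24%, the other half at 29%: in this class the bonds have come less far at the saddle points of the more downhill steps; this step is of the more downhill half. Three classes computed alike, in the order of their median reaction energies, each with that median and with the median of how far the bonds have come at its saddle points: this step's class, 1,461 steps: -34.6 kcal/mol, 26%; a loss of carbon dioxide from a beta-lactone ([2+2] cycloreversion to an alkene), 142 steps: -14.7 kcal/mol, 59%; a 1,3-dipolar cycloaddition of nitrous oxide to an alkene, 71 steps: +0.9 kcal/mol, 42%. Within 5 points of the median of this step's class: there lie eight of ten or more of its steps, and so much a next step of the class has to allow for; less far the more downhill that next step is. For steps of this kind the more reliable ωB97M-V/def2-TZVP puts the reaction energy about 10 kcal/mol lower than B3LYP-D3(BJ)/def2-SVP does, which would make it about -45 kcal/mol for this step. ωB97M-V/def2-TZVP also gives this step a barrier of 18.9 kcal/mol, though it may overshoot there. At ωB97M-V/def2-TZVP the median reaction energy for this step's class would be about -45 kcal/mol in place of -34.6 kcal/mol. At ωB97M-V/def2-TZVP the median reaction energy for the 1,3-dipolar cycloaddition of nitrous oxide to an alkene would be about -5 kcal/mol in place of +0.9 kcal/mol, so over half of the steps counted for it are downhill, not uphill.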